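`[BH3-:5][NH3+:9].COC[C:7](C(OC)OC)=[O:1]`

Note to self, drawing first: boron B5 sits directly on nitrogen N9, and the carbonyl carbon C7 stands between a methoxymethyl group and a dimethoxymethyl group: `[BH3-:5][NH3+:9].COC[C:7](C(OC)OC)=[O:1]>>[BH2:5][NH2:9].COC[C@H:7](C(OC)OC)[OH:1]`. As drawn, from left to right, this step is a transfer of two hydrogens from an amine borane to a carbonyl group. On the left, `[BH3-:5][NH3+:9]` is the amine borane, drawn with a formal minus charge on B5 and a formal plus charge on N9; each of these atoms carries three hydrogens, H5 among those on B5 and H9 among those on N9. Its partner `COC[C:7](=[O:1])C(OC)OC` is a neutral ketone, with O1 double-bonded to C7. On the right, `[BH2:5][NH2:9]` has two hydrogens on B5 and two on N9, and neither atom carries a formal charge. The other product, `COC[C@@H:7]([OH:1])C(OC)OC`, is an alcohol with a stereocentre at C7, drawn with one definite configuration. Two bonds are new on the product side: H5-C7, which puts the hydrogen from boron on carbon, and H9-O1, which puts the hydrogen from nitrogen on oxygen. Two bonds are gone: B5-H5 and H9-N9. C7-O1 drops to a single bond. Both formal charges of the amine borane are gone from the drawing as well, and the product side holds two neutral molecules. For both reaction energies the reactant side's energy is taken off the product side's: a difference between the separate, relaxed molecules of the two sides; in this class two molecules become two others; energies, geometries and harmonic frequencies alike come from B3LYP-D3(BJ)/def2-SVP, gas phase. In electronic energy the reaction energy is -25.1 kcal/mol, with zero-point energy -23.4 kcal/mol: this step's correction comes to +1.7 kcal/mol. Zero-point energy is what vibrations hold even at absolute zero: the correction is the product side's zero-point energy less the reactant side's. Taking every class together, over 2,071 computed steps in which two molecules become two others, none larger than 23 non-hydrogen atoms, around a median of +1.2 kcal/mol, four in five of the corrections lie from -0.2 kcal/mol to +1.8 kcal/mol; for a similar step of a class not counted here: add 1.2 kcal/mol to its electronic reaction energy; margin 1.4 kcal/mol. A step run backwards has the opposite correction, though, so that estimate holds only for steps like those counted. For the 296 steps counted in this class alone the correction has a median of +1.7 kcal/mol and spans +1.1 kcal/mol to +2.2 kcal/mol in four cases of five; this step lies inside that range. The class's rule gives a further step's reaction energy with zero-point energy as its electronic reaction energy plus 1.7 kcal/mol, give or take 0.6 kcal/mol, that range's farthest reach from its median; a margin here is on the correction alone, not on the reaction energy's own accuracy. On this step the coarser rule gives -23.9 kcal/mol against -23.4 kcal/mol computed: 0.5 kcal/mol apart, inside the coarser rule's margin of 1.4 kcal/mol. The class's rule on this step: -25.1 kcal/mol plus 1.7 kcal/mol gives -23.4 kcal/mol, which is the computed value to the tenth; here the class's rule comes nearer.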